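What do people mean by "the barrier" of this step, when one saddle point seems to carry several numbers?

Let us begin with the drawing: `FC(F)C1(C(F)F)C[C:7](=[S:4])C1.C[C:10](=[O:5])[O:3][OH:2]>>FC(F)C1(C(F)F)C[C:7](=[S:4]=[O:2])C1.C[C:10]([OH:5])=[O:3]`. The thiocarbonyl compound is a four-membered carbon ring, and one ring carbon bears two difluoromethyl groups. Across the ring from that carbon stands C7, double-bonded to S4. In the other molecule, O2 carries H2 and is joined to O3. O3 is bonded to C10, which also holds the carbonyl oxygen O5 and a methyl group.

The step drawn here, read from left to right, is an oxidation of a thiocarbonyl compound at sulfur to a sulfine (a thiocarbonyl oxide) by a peracid.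

As drawn, S4-O2 forms, H2-O5 forms, and O2-H2 and O2-O3 break, all in the same step. From the structures one would expect soft, polarizable S4 to be a good nucleophile toward O2. The two difluoromethyl groups should pull electron density through the ring and raise the barrier somewhat. The forecaster judged the peracid a typical oxidant. The forecaster reasoned that swapping the weak O2-O3 bond for a strong sulfur-oxygen bond should drive the step downhill.

Now we need a convention before any energy is quoted: unless the sentence names something else, read every energy as electronic energy at ωB97M-V/def2-TZVP on geometries from B3LYP-D3(BJ)/def2-SVP in the gas phase and every barrier as measured from the separated molecules. The calculation gives a barrier that comes to 18.4 kcal/mol above the separated molecules, in electronic energy at ωB97M-V/def2-TZVP//B3LYP-D3(BJ)/def2-SVP in the gas phase. The blind forecast of 12.0 kcal/mol for the barrier in electronic energy above the separated molecules at ωB97M-V/def2-TZVP//B3LYP-D3(BJ)/def2-SVP in the gas phase was 6.4 kcal/mol too low.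

Keep the saddle point and change the kind of energy. The first stop is a barrier that comes to 17.6 kcal/mol above the separated molecules, in electronic energy with zero-point energy at ωB97M-V/def2-TZVP//B3LYP-D3(BJ)/def2-SVP in the gas phase. Next comes a barrier that comes to 17.8 kcal/mol above the separated molecules, in enthalpy at ωB97M-V/def2-TZVP//B3LYP-D3(BJ)/def2-SVP in the gas phase.

The free energy of activation is the difference in free energy between the saddle point and the separated molecules. For this step the calculation finds a barrier that comes to 28.3 kcal/mol above the separated molecules, in free energy (harmonic, 1 atm) at ωB97M-V/def2-TZVP//B3LYP-D3(BJ)/def2-SVP in the gas phase. A different treatment of the low modes leads to a barrier that comes to 30.2 kcal/mol above the separated molecules, in free energy (low modes after Grimme, 1 atm) at ωB97M-V/def2-TZVP//B3LYP-D3(BJ)/def2-SVP in the gas phase. The standard state comes next, and it yields a barrier that comes to 26.4 kcal/mol above the separated molecules, in free energy (harmonic, 1 M) at ωB97M-V/def2-TZVP//B3LYP-D3(BJ)/def2-SVP in the gas phase. Its counterpart with the low modes treated the other way is a barrier that comes to 28.3 kcal/mol above the separated molecules, in free energy (low modes after Grimme, 1 M) at ωB97M-V/def2-TZVP//B3LYP-D3(BJ)/def2-SVP in the gas phase.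

Now return to electronic energy and change the level of theory instead. Keeping the structures of the saddle point and of the minima on both sides as B3LYP-D3(BJ)/def2-SVP gave them, the barrier in electronic energy above the separated molecules in the gas phase is 7.7 kcal/mol at B3LYP-D3(BJ)/def2-SVP, 7.5 kcal/mol at B3LYP-D3(BJ)/def2-TZVP, 21.5 kcal/mol at M06-2X/def2-TZVP, 16.0 kcal/mol at ωB97X-D/6-311+G(d,p) and 18.4 kcal/mol at ωB97M-V/def2-TZVP. Each of these can be set against the level that produced the geometries. In the first comparison, from B3LYP-D3(BJ)/def2-SVP to B3LYP-D3(BJ)/def2-TZVP//B3LYP-D3(BJ)/def2-SVP the barrier, counted from the separated molecules, moves by 0.2 kcal/mol: the two values count as about the same; both barriers are in electronic energy in the gas phase. In the second, from B3LYP-D3(BJ)/def2-SVP to M06-2X/def2-TZVP//B3LYP-D3(BJ)/def2-SVP the barrier, counted from the separated molecules, rises by 13.8 kcal/mol; both barriers are in electronic energy in the gas phase. And in the third, from B3LYP-D3(BJ)/def2-SVP to ωB97X-D/6-311+G(d,p)//B3LYP-D3(BJ)/def2-SVP the barrier, counted from the separated molecules, rises by 8.3 kcal/mol; both barriers are in electronic energy in the gas phase.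

That leaves the place where the step leads. The step shows a reaction energy that comes to -44.8 kcal/mol between the minima at the two ends of the path, in electronic energy at B3LYP-D3(BJ)/def2-SVP in the gas phase. The path has a reaction energy that comes to -52.3 kcal/mol between the minima at the two ends of the path, in electronic energy at ωB97M-V/def2-TZVP//B3LYP-D3(BJ)/def2-SVP in the gas phase. The two sides show a reaction energy that comes to -45.5 kcal/mol between the separate, relaxed molecules of the two sides, in electronic energy at ωB97M-V/def2-TZVP//B3LYP-D3(BJ)/def2-SVP in the gas phase. The blind forecast of -45.0 kcal/mol for the reaction energy in electronic energy between the separate, relaxed molecules of the two sides at ωB97M-V/def2-TZVP//B3LYP-D3(BJ)/def2-SVP in the gas phase was 0.5 kcal/mol too high, which counts as a hit.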